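`COc1ccccc1[C:3]1=[CH:9][C@@H:2]([SiH3:7])[CH:6]=[CH:4]1`

A silyl group, Si7, sits on C2 of the reactant, and C2 has the ring atoms C6 and C9 as neighbours. C6 carries hydrogen and is double-bonded to C4, while C9 is double-bonded to C3, the atom that carries the methoxyphenyl group. The ring holds five carbon atoms. The step as drawn is `COc1ccccc1[C:3]1=[CH:9][C@@H:2]([SiH3:7])[CH:6]=[CH:4]1>>COc1ccccc1[C:3]1=[CH:4][C@H:6]([SiH3:7])[CH:2]=[CH:9]1`. As drawn, from left to right, this step is a [1,5]-sigmatropic shift of a silyl group around a cyclopentadiene ring. Si7-C2 breaks and Si7-C6 forms in the same step. In the drawing C2-C9 rises to a double bond, C3-C9 drops to a single bond, C4-C3 rises to a double bond and C6-C4 drops to a single bond.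

The forecaster pictured the silicon passing across the ring through a bridging arrangement, partly bonded to C2 and C6 at once. It reasoned that a soft and polarisable atom with long bonds could hold that geometry comfortably. The forecaster inferred that silicon would stand roughly equidistant from both carbons, and that the breaking and forming bonds should therefore change in concert. A transition state about midway between the two ends should go with that picture. The forecaster reasoned that the methoxyphenyl group would be conjugated to the diene in reactant and product alike, and it judged that this group would do little to bias the transition state either way. The path should run in one stage with no intermediate. The forecaster also guessed a figure for the barrier.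

The level is B3LYP-D3(BJ)/def2-SVP in the gas phase and the energies are given in electronic energy, unless something else is named; a barrier is counted from the minimum at the reactant end of the path. The bond orders are of Wiberg's kind, in the IAO basis. The atom to watch is Si7: at 23% of the stretch of the path in which the bonds change the electronic energy at B3LYP-D3(BJ)/def2-SVP in the gas phase is 7.7 kcal/mol above the minimum at the reactant end of the path, with Si7-C6 at 2.40 Å (bond order 0.14), Si7-C2 at 1.98 Å (0.72).

Where does the transition state lie? The transition state comes at 50% of the stretch of the path in which the bonds change. The blind forecast that the transition state would be central holds: judged by how far the bond changes have come, the transition state is central. For the height of the saddle point, the calculation gives a barrier in electronic energy above the minimum at the reactant end of the path at B3LYP-D3(BJ)/def2-SVP in the gas phase that comes to 14.8 kcal/mol. Beside it stands a barrier in electronic energy above the minimum at the reactant end of the path at ωB97M-V/def2-TZVP//B3LYP-D3(BJ)/def2-SVP in the gas phase that comes to 13.0 kcal/mol. The blind forecast of 14.0 kcal/mol for the barrier in electronic energy above the minimum at the reactant end of the path at B3LYP-D3(BJ)/def2-SVP in the gas phase was 0.8 kcal/mol too low, which counts as a hit. Turning to the shape of the path, the blind forecast that the path would run in one stage holds: the path has a single stage.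

Do the two bonds at silicon change together or one after the other? Si7-C6 reaches half of its change at 50% of the stretch of the path in which the bonds change, and Si7-C2 reaches half of its change at 50% of that stretch. The blind forecast that the two bonds would change together along the path is left without a verdict here.

Attention returns to Si7-C2 and Si7-C6: at 99% of the stretch of the path in which the bonds change the electronic energy at B3LYP-D3(BJ)/def2-SVP in the gas phase is 2.5 kcal/mol above the minimum at the reactant end of the path, with Si7-C6 at 1.94 Å (bond order 0.78), Si7-C2 at 2.58 Å (0.07). At 99% of that stretch the path is not yet at its end: the energy there lies 2.1 kcal/mol above the minimum at the product end of the path. The step has a reaction energy of 0.4 kcal/mol in electronic energy between the minima at the two ends of the path at B3LYP-D3(BJ)/def2-SVP in the gas phase.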